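`C[N:2]([C:7](C(F)F)=[O:4])[SiH:9](C)C`

What does swapping the difluoromethyl group on C7 for a 3-nitrophenyl group do to the silyl shift from nitrogen to oxygen?

Let us take it slowly and read the drawings before we ask for any energy. Here is the difluoromethyl member: `C[N:2]([C:7](C(F)F)=[O:4])[SiH:9](C)C>>C/[N:2]=[C:7](\C(F)F)[O:4][SiH:9](C)C`. On the left, N2 carries a methyl group and the dimethylsilyl group, and C7 carries O4 and the difluoromethyl group. Here is the 3-nitrophenyl member: `C[N:2]([C:7](c1cccc([N+](=O)[O-])c1)=[O:4])[SiH:9](C)C>>C/[N:2]=[C:7](\c1cccc([N+](=O)[O-])c1)[O:4][SiH:9](C)C`. Its atoms N2, C7, O4 and Si9 are joined just as before, and the 3-nitrophenyl group stands on C7 in place of the difluoromethyl group. In both drawings, Si9-O4 forms and Si9-N2 breaks. N2-C7 rises to a double bond, and C7-O4 drops to a single bond. The varied group therefore sits directly on a reacting atom, the carbon between N2 and O4.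

What might one guess from this alone? The forecaster reasoned that the difluoromethyl group would pull strongly on C7. It argued, mistakenly, that this pull would weaken the donation from N2 into the carbonyl of the reactant, when such a pull in fact strengthens that donation. It also reasoned that the same pull would ease any extra negative charge on the N2-C7-O4 unit at the transition state. The meta nitro group was expected to reach C7 only through a damped inductive effect. The forecaster thought the ring would be a mild donor that stabilized the reactant. It concluded that the difluoromethyl member would have the lower barrier, and that the gap would be a real one.

Energies first: energies are given in electronic energy at ωB97M-V/def2-TZVP//B3LYP-D3(BJ)/def2-SVP in the gas phase, unless something else is named, and a barrier is counted from the reactant at its lowest located minimum. On the order of the two members, the blind forecast that the difluoromethyl member would have the lower barrier does not hold: the barrier in electronic energy above the reactant at its lowest located minimum at ωB97M-V/def2-TZVP//B3LYP-D3(BJ)/def2-SVP in the gas phase for the 3-nitrophenyl member, 13.4 kcal/mol, is lower than that for the difluoromethyl member, 16.4 kcal/mol. The blind forecast of 2.0 kcal/mol for the gap by which the difluoromethyl member would lie below the other, both barriers taken in electronic energy above the reactant at its lowest located minimum at ωB97M-V/def2-TZVP//B3LYP-D3(BJ)/def2-SVP in the gas phase, came out 5.0 kcal/mol too large. Going from one member to the other, the barrier in electronic energy above the reactant at its lowest located minimum at ωB97M-V/def2-TZVP//B3LYP-D3(BJ)/def2-SVP in the gas phase of the 3-nitrophenyl member lies 3.0 kcal/mol below that of the difluoromethyl member.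

Now look inside each transition state. The two bonds to ask about are Si9-O4 and Si9-N2, the pair that carries the silicon across from one atom to the other. We need a measure for them, and here it is: by bond order is meant the Wiberg bond order in the IAO basis, at B3LYP-D3(BJ)/def2-SVP. For these two bonds, and for how evenly they change, the two members are about the same in the mean share of their change in bond order that the two forming and breaking bonds have made, the share of its change in bond order that Si9-O4 has made, the share of its change in bond order that Si9-N2 has made and the synchronicity, all at the transition state. Where does each saddle point sit along its path? In the calculation, the transition state is central in both members.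

And where does each step end? Here the reaction energy in electronic energy between the separate, relaxed molecules of the two sides at ωB97M-V/def2-TZVP//B3LYP-D3(BJ)/def2-SVP in the gas phase for the difluoromethyl member, 2.7 kcal/mol, and that for the 3-nitrophenyl member, 2.0 kcal/mol, are about the same.

Finally, set the first pair of barriers beside one other pair and judge for yourself: the barrier in electronic energy above the reactant at its lowest located minimum at B3LYP-D3(BJ)/def2-SVP in the gas phase for the 3-nitrophenyl member, 14.9 kcal/mol, is lower than that for the difluoromethyl member, 18.4 kcal/mol.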